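`c1cc2c(cc1)c(S(=[O:2])([CH2:7][C:3]([NH:4][c:1]1c(ccc(Cl)[cH:8]1)Cl)=[O:6])=O)cn2C`

I start with what sits on each end of the moving part. C3 carries the carbonyl oxygen O6 and the methylene C7. N4 carries H4 and the dichlorophenyl ring through C1. Here is the whole molecule: `c1cc2c(cc1)c(S(=[O:2])([CH2:7][C:3]([NH:4][c:1]1c(ccc(Cl)[cH:8]1)Cl)=[O:6])=O)cn2C`. The moving part is C3-N4. Past C7 I find a sulfonyl group with O2, and beyond it a methylated indole. No bond forms or breaks: this is a turn around the carbon-nitrogen bond in an N-aryl amide. I keep both ends of the path in view. Energies and structures come from a neural network potential, OrbMol v2.

The forecaster had the drawing, the kind of step and a note on the starting form, and no number. It took the outset for the uncommon arrangement, the finish for the ordinary anilide, and called the step downhill. At the finish, it reasoned, the ring could lie nearly coplanar with the amide while H4 reached toward O2 in a hydrogen bond; the outset had neither contact, and its twisted ring crowded the sulfonylmethyl group. The barrier, it thought, came from breaking the partial double bond of C3-N4, and the climb from the higher outset had to be shorter than from the stable form. At the top it pictured the axis as essentially a single bond, with nitrogen pyramidalised.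

Now the calculation. OrbMol v2 approximates ωB97M-V in def2-TZVPD. I follow the atoms on N4 first. H4 and C1 trade places: H4 is on the side of O6 at the outset, C1 at the finish. The torsion O6-C3-N4-H4 reads 120° at the top, against about 0° at the outset and about 160° at the finish. The torsion angle O6-C3-N4-C1 runs from about -170° through -107° at the top to about 5°. At the top both groups on N4 lean away from O6, one on each face of the carbonyl plane. Then I read the axis. C3-N4 runs from 1.37 Å at the outset to 1.44 Å at the top and to 1.37 Å at the finish. For the axis at the transition state the guess, 1.44 Å, equals what was computed. I check its neighbours. C3-O6 runs from 1.21 Å at the outset to 1.19 Å at the top and to 1.21 Å at the finish. C3-C7 is 1.51 Å at the outset, 1.52 Å at the top and 1.52 Å at the finish. Nitrogen comes next. At the top the sum of the three bond angles at N4 comes to about 345°; it is 359° at the outset and 355° at the finish. Then I look at the ring. At the top the departure from flat about N4-C1 comes to about 20°; it is about 65° at the outset and about 60° at the finish. On this path the ring finishes more twisted than the nearly coplanar one the forecaster had pictured. A turn about N4-C1 comes with the motion. I look over at the sulfonyl group. At the outset the contact H4···O2 is 4.1 Å, at the top 2.1 Å, at the finish 2.2 Å.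

Energies now. The measure is gas-phase electronic energy, from the first minimum. I read a barrier of 14.9 kcal/mol. The path was followed from one initial conformer. The same top gives a barrier of 17.1 kcal/mol for the way back. The guess for the barrier, 12.5 kcal/mol, turned out 2.4 kcal/mol too low. The second minimum sits 2.2 kcal/mol below the first. For the end minus the start the guess came to -6.0 kcal/mol, 3.8 kcal/mol too low. Last, the route. Just one of the two paths over the top was calculated.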